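Which bonds have to be made and which have to give way, atom by atom, in `CC[N+:7](=[CH2:3])[O-:9].C[N:4]=[CH2:5]>>CC[N:7]1[CH2:3][N:4](C)[CH2:5][O:9]1`? The step drawn here, read from left to right, is a 1,3-dipolar cycloaddition of a nitrone to an imine. Two bonds form: C3-N4 and O9-C5. No bond is lost altogether; what you see instead is two double bonds giving way. C3-N7 drops to a single bond, and N4-C5 drops to a single bond. Then there is N7-O9, drawn as a single bond on both sides of the arrow.

Who are the partners? On the left stands the nitrone `CC[N+:7](=[CH2:3])[O-:9]`. Its nitrogen, N7, carries the formal positive charge, and O9 carries the formal negative charge. N7 is bonded to three neighbours: an ethyl group, the methylene carbon C3 through the double bond, and O9. C3 bears two hydrogens and no other group. Beside it stands the imine `C[N:4]=[CH2:5]`. Its nitrogen, N4, bears a methyl group, and its double bond runs to C5, a methylene end with two hydrogens and no other group.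

Which atom goes to which? The methylene end of the nitrone, C3, bonds to the imine nitrogen N4, and the nitrone oxygen O9 bonds to the imine carbon C5. Now walk around the atoms: N7, C3, N4, C5, O9, and back to N7. That walk traces the five-membered ring of the product `CC[N:7]1[CH2:3][N:4](C)[CH2:5][O:9]1`. You can read its make-up straight off the drawing: two nitrogens, one oxygen and two methylene carbons. The ethyl group stays on N7 and the methyl group stays on N4. C3 stands between the two nitrogens, and O9 stands between N7 and C5. The product carries no formal charge. At the saddle point on the path between these two ends, the reacting atoms form a ring of five atoms, and the shape is exo.

How far a bond has come means the share that it has made of its change in Wiberg bond order between the path's two ends; energies are electronic, at B3LYP-D3(BJ)/def2-SVP, in the gas phase, counted from the complex of the two partners. 17.3 kcal/mol up to the saddle point, -15.8 kcal/mol from end to end of the path. At the saddle point C3-N4 measures 2.04 Å (bond order 0.42) and O9-C5 measures 1.99 Å (bond order 0.42). There the two forming bonds have come 43% of their way on the mean; in its class, 39 steps computed alike, the median is 44% and eight of ten lie between 39% and 47%: this step lies inside that span. Halved at the median of their reaction energies, -12.6 kcal/mol, these steps show a median of 43% at the saddle points of the more downhill half and of 46% in the other half: in this class the bonds have come less far at the saddle points of the more downhill steps; this step is of the more downhill half. Beside two other classes computed alike, from the most downhill on, each with its median reaction energy and the median of how far the bonds have come at its saddle points: 524 steps of the kind a 1,3-dipolar cycloaddition of a sulfine (a thiocarbonyl oxide) to an alkyne: -57.1 kcal/mol, 30%; this step's own class, 39 steps: -12.6 kcal/mol, 44%; 61 steps of the kind a Chugaev elimination: +3.3 kcal/mol, 45%. Eight of ten or more of the steps of this step's class keep within 5 points of its median; allow for as much on a next step of the class; less far the more downhill that next step is. At the more reliable ωB97M-V/def2-TZVP the median reaction energy for the 1,3-dipolar cycloaddition of a sulfine to an alkyne would be about -49 kcal/mol in place of -57.1 kcal/mol.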